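Note to self: read the groups at the reacting atoms straight off the drawing, `C=[CH2:1].[H]/N=[C:5](\N)[N:4](N)O>>[H]/N=[CH:5]\N.C=[CH:1][N:4](N)O`. Sorted by what happens to the bonds, this step stands with steps that start from two molecules, from a public data set, recomputed at one level, in which likewise a carbon-hydrogen bond forms, a carbon-nitrogen bond forms, a carbon-hydrogen bond breaks and a carbon-nitrogen bond breaks. The sorting looks at the changing bonds and at which of them share an atom, at nothing beyond in the molecules; the members hold up to 9 non-hydrogen atoms. Ethene holds C1 and H1: C1 is one of its two doubly bonded carbons, and besides H1 it bears one further hydrogen and, across the double bond, a methylene end. The other molecule is built around C5, which carries three nitrogens: an imine nitrogen with one hydrogen, an amino group, and N4. N4 bears no hydrogen: it is singly bonded to C5, to an amino group and to a hydroxyl group. No atom in either molecule carries a formal charge. Four bonds change. C1-H1 breaks and N4-C5 breaks; C5-H1 forms and N4-C1 forms. At the saddle point C1, H1, C5 and N4 form a ring of four atoms, and each edge of that ring is one of the changing bonds. New in the products: `[H]/N=[CH:5]\N` has the former H1 on C5, next to the imine nitrogen and the amino group, and `C=[CH:1][N:4](N)O` has N4, with its amino and hydroxyl groups, on C1. Both barriers count from the separated molecules, at B3LYP-D3(BJ)/def2-SVP, with geometries and harmonic frequencies of that level, as ideal gases at 298.15 K and 1 atm each; in this class two molecules meet at the saddle point. Three terms lead from the electronic barrier to the free energy of activation: zero-point energy, thermal enthalpy, and minus the temperature times the entropy, each as a change. In free energy the barrier of this step reads 90.4 kcal/mol, in electronic energy 81.4 kcal/mol: they differ by the correction, +9.0 kcal/mol. At the saddle point the two partners travel and tumble as one body; the free motion that is lost shows in the entropy term, +11.7 kcal/mol by itself. Four in five of 60 counted steps of the class show a correction from +8.1 kcal/mol to +12.3 kcal/mol, median +11.3 kcal/mol; this step's correction lies inside that range. Adding 11.3 kcal/mol to the electronic barrier of each of these steps gave the one in free energy to within 3.2 kcal/mol in at least four cases in five: the margin to keep. Here: 92.7 kcal/mol by the sum, 90.4 kcal/mol by the calculation: 2.3 kcal/mol apart, inside the margin. B3LYP-D3(BJ)/def2-SVP puts this step's electronic barrier too low: on the same geometries ωB97M-V/def2-TZVP gives 88.8 kcal/mol.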